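Let us start with what the board shows. On the left we have `O=[C:4]=[CH:5]Cl`: C5 carries a chlorine and a hydrogen, and it is double-bonded to C4, which carries the ketene oxygen. On the right we have `COC(=O)OC[CH:9]=[O:1]`: the aldehyde carbon C9 is double-bonded to O1 and carries a hydrogen. Next to C9 stands a methylene carbon, and that carbon bears the methyl carbonate group. The product we are asked to reach is `COC(=O)OC[C@@H:9]1[O:1][C:4](=O)[C@@H:5]1Cl`, a four-membered lactone. Its ring holds C4, C5, C9 and O1. C5-C9 forms, and C4-O1 forms. C5-C4 drops to a single bond, and C9-O1 drops to a single bond.

What might we say from the drawing alone? The forecaster reasoned that the two partners would meet in a polar way. It thought the lone pairs on O1 would attack C4, and it judged that the chlorine on C5 would make C4 still more electrophilic. The forecaster expected C4-O1 to change before C5-C9. The forecaster pictured a single saddle with C4-O1 substantially formed and C5-C9 still long, so the path would run in two stages. The forecaster judged that the transition state would be central because one bond would be well on while the other would have barely begun. The forecaster argued that charge separation at the saddle would be costly without a Lewis acid, while the chlorine should lower that cost and the electron-poor aldehyde should raise it.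

Now let us walk the path from the reactant end, and first we fix our conventions. For the energies, barriers are counted from the complex of the two partners; unless something else is named they are given in electronic energy, in the gas phase, at B3LYP-D3(BJ)/def2-SVP. For the bonds, bond orders are Wiberg bond orders in the IAO basis and charges are IAO charges.

Near the reactant end we look at where C5 and C9 stand, and where C4 and O1 stand. 2% into the stretch of the path in which the bonds change, the electronic energy at B3LYP-D3(BJ)/def2-SVP in the gas phase stands at 10.9 kcal/mol above the complex of the two partners; C5-C9 is 2.53 Å long (bond order 0.06), C4-O1 is 2.37 Å long (0.05).

Next we ask where the saddle lies on the path. In the calculation, the transition state comes at 30% of the stretch of the path in which the bonds change. How high is it? The top of the climb comes out as a barrier of 20.8 kcal/mol in electronic energy above the complex of the two partners at B3LYP-D3(BJ)/def2-SVP in the gas phase. Beside it we write a barrier of 22.7 kcal/mol in electronic energy above the complex of the two partners at ωB97M-V/def2-TZVP//B3LYP-D3(BJ)/def2-SVP in the gas phase. On the height, the blind forecast of 27.0 kcal/mol for the barrier in electronic energy above the complex of the two partners at B3LYP-D3(BJ)/def2-SVP in the gas phase came out 6.2 kcal/mol too high. The blind forecast that the transition state would be central does not hold: judged by how far the bond changes have come, the transition state is early.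

How do the two new bonds stand against each other at the saddle? Here C5-C9 and C4-O1 are about equally far along at the transition state. Let us follow each one to its midpoint. C5-C9 reaches half of its change at 38% of the stretch of the path in which the bonds change, and C4-O1 reaches half of its change at 39% of that stretch. As for the sequence, the blind forecast that C4-O1 would change before C5-C9 along the path stays open: the calculation does not settle it. Then there is the shape of the whole path: the forecast that the path would run in two stages does not hold: the path has a single stage.

We finish by going on toward the product end and looking at the same two pairs of atoms once more. 74% into the stretch of the path in which the bonds change, the electronic energy at B3LYP-D3(BJ)/def2-SVP in the gas phase stands at 6.1 kcal/mol below the complex of the two partners; C5-C9 is 1.66 Å long (bond order 0.90), C4-O1 is 1.41 Å long (0.93).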